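Start with the bonds to be made and broken, by their labels, in the reaction as drawn: `C[N-:1][N+:5]#[C:8]C(F)(F)F.C[Se][CH:9]=[CH2:3]>>C[Se][C@@H:9]1[C:8](C(F)(F)F)=[N:5][N:1](C)[CH2:3]1`. The step drawn here, read from left to right, is a 1,3-dipolar cycloaddition of a nitrile imine to an alkene. Two bonds have to be made, C8-C9 and N1-C3. And which have to be broken? None outright: the atoms of C8-N5 and of C9-C3 stay joined on the right-hand side.

What do you have on the left? Take the nitrile imine. Its backbone is a chain of three heavy atoms, N1, N5 and C8. N1 carries a methyl group and the formal negative charge. N5 carries the formal positive charge and is joined to C8 by a triple bond. C8 carries a trifluoromethyl group. Now look at the alkene. Its double bond joins C9 and C3. C3 is a bare methylene end. C9 carries one hydrogen and a methylseleno group, with the selenium standing between C9 and a methyl group.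

Which end meets which? As drawn, C9, the carbon with the selenium on it, meets C8, and the methylene end C3 meets N1. At the saddle point the reacting atoms N1, N5, C8, C9 and C3 form a ring of five atoms. C9-C3 drops to a single bond, and C8-N5 drops from a triple to a double bond.

What is new in the product? You get a neutral five-membered ring. N1 now bears C3 beside its methyl group, and C9, drawn with a defined configuration, now bears C8 beside its selenium group and hydrogen.

Both barriers are electronic energies in the gas phase, counted from the separated molecules, on geometries from B3LYP-D3(BJ)/def2-SVP. Between B3LYP/def2-SVP and B3LYP-D3(BJ)/def2-SVP this step's barrier moves by -7.9 kcal/mol: from 10.6 kcal/mol to 2.7 kcal/mol. That move has a median of -6.6 kcal/mol in its class (173 steps computed alike) and runs from -7.9 kcal/mol to -5.7 kcal/mol in eight of ten: this step lies at the lower edge of that span. The barrier at B3LYP/def2-SVP with the class's median added came within 1.3 kcal/mol of the barrier at B3LYP-D3(BJ)/def2-SVP in eight of ten or more of these steps: allow for as much on a next step of the class. This step's own sum, 4.0 kcal/mol, misses its barrier at B3LYP-D3(BJ)/def2-SVP by 1.3 kcal/mol: within the allowance; with nothing added the two barriers lie 7.9 kcal/mol apart; this step is one of the 173 steps counted.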